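The reactant `COCc1cc[c:6](-[c:1]2[n:7][o:3][c:2](=O)[o:9]2)o1` holds a five-membered dioxazolone ring, joined to a furan ring that bears a methoxymethyl group. C1 carries the furan ring through C6 and is bonded to N7 and O9, and C2 is a carbonyl carbon between O3 and O9. The step as drawn is `COCc1cc[c:6](-[c:1]2[n:7][o:3][c:2](=O)[o:9]2)o1>>COCc1cc[c:6]([N:7]=[C:1]=[O:9])o1.O=[C:2]=[O:3]`. As drawn, from left to right, this step is a loss of carbon dioxide from a dioxazolone to an isocyanate (the Lossen type). C6-N7 forms, while C6-C1, N7-O3 and C2-O9 break. C2 departs with O3 and its carbonyl oxygen as carbon dioxide, and O9 stays on C1 in the isocyanate, where N7 now bears C6.

From the structures one would expect N7-O3 to be the weakest link in the ring, since it joins two electronegative atoms. Stretching it should leave N7 short of electrons and invite C6 to migrate from C1. The forecaster expected N7-O3 to lengthen first. C2-O9 should give way well after the transition state, once carbon dioxide had largely formed. The migration of C6 should come with or after that second cleavage. The forecaster pictured a saddle dominated by nitrogen-oxygen stretching, with the other changes downstream, so it expected a path in two stages. The forecaster reasoned that an electron-rich furan group should migrate readily and keep the barrier from growing large. The forecaster thought the strong release of energy should pull the saddle toward the reactant side, but it reasoned that a bond between two heteroatoms would have to be largely broken there, so it expected a central transition state.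

Two conventions apply from here on. Unless the sentence names something else, read every energy as electronic energy at B3LYP-D3(BJ)/def2-SVP in the gas phase and every barrier as measured from the minimum at the reactant end of the path. Likewise, the charges are IAO charges and the bond orders are of Wiberg's kind, in the IAO basis.

The bonds around N7 open the account: at 2% of the stretch of the path in which the bonds change, the electronic energy at B3LYP-D3(BJ)/def2-SVP in the gas phase is 10.7 kcal/mol above the minimum at the reactant end of the path, with C6-N7 at 2.35 Å (bond order 0.02), C6-C1 at 1.48 Å (1.01), N7-O3 at 1.48 Å (0.94), C2-O9 at 1.50 Å (0.85).

Where does the transition state lie? 31% of the stretch of the path in which the bonds change lies before the transition state. The blind forecast that the transition state would be central holds: the four forming and breaking bonds have made 43% of their change in bond order at the transition state, on average: by that measure (under 40% early, over 60% late) it is central; where it lies on the way, in per cent of the stretch, is another measure.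

How high is that saddle? The calculation gives a 42.6 kcal/mol barrier at ωB97M-V/def2-TZVP//B3LYP-D3(BJ)/def2-SVP in the gas phase, in electronic energy, above the minimum at the reactant end of the path. The path's own profile has a 39.0 kcal/mol barrier at B3LYP-D3(BJ)/def2-SVP in the gas phase, in electronic energy, above the minimum at the reactant end of the path. The blind forecast of 28.0 kcal/mol for the barrier in electronic energy above the minimum at the reactant end of the path at B3LYP-D3(BJ)/def2-SVP in the gas phase turned out 11.0 kcal/mol too low.

Do the bonds change together or one after the other? Along the path C6-C1 lags behind N7-O3, and along the path C6-N7 lags behind C2-O9. The blind forecast that N7-O3 would change before C2-O9 along the path stays open: the calculation does not settle it.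

Now the shape of the path. The forecast that the path would run in two stages does not hold: the path has a single stage.

The atoms to watch at the far side of the stretch are C1, C6 and N7: at 100% of the stretch of the path in which the bonds change, the electronic energy at B3LYP-D3(BJ)/def2-SVP in the gas phase is 19.8 kcal/mol below the minimum at the reactant end of the path, with C6-N7 at 1.41 Å (bond order 0.97), C6-C1 at 2.03 Å (0.09), N7-O3 at 2.73 Å (0.00), C2-O9 at 2.58 Å (0.01). At 100% of that stretch the path is not yet at its end: the energy there lies 28.0 kcal/mol above the minimum at the product end of the path. The step has a reaction energy of -47.8 kcal/mol at B3LYP-D3(BJ)/def2-SVP in the gas phase, in electronic energy, between the minima at the two ends of the path.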